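A: The forecaster could see the structures, the bonds that change, the level and the medium. It could see no computed number at all, neither an energy nor a length.

B: Then show me what it saw.

A: Here is the step as drawn: `C/[N:3]=[C:2](\c1ccc(F)cc1)[O:7][C:8](C)=O>>C[N:3]([C:2](c1ccc(F)cc1)=[O:7])[C:8](C)=O`.

B: Read it for me, atom by atom.

A: In the reactant, C2 carries the fluorophenyl ring, a double bond to N3 and a single bond to O7. N3 bears a methyl group. O7 is bonded to C8, the carbonyl carbon of the acetyl group. In the product, the acetyl group is bonded to N3, which also holds the methyl group and C2.

B: What has to happen to the bonds?

A: N3-C8 forms and O7-C8 breaks. C2-O7 rises to a double bond, and C2-N3 drops to a single bond. As drawn, from left to right, this step is a Mumm rearrangement.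

B: How did the forecaster reason from there?

A: The forecaster reasoned that the lone pair on N3 would attack C8 while O7-C8 lengthened. The forecaster pictured a cyclic transition state holding N3, C2, O7 and C8.

B: And the height of the barrier?

A: The forecaster expected the product to lie below the reactant. It judged that the angles of that ring would still cost energy at the transition state.

B: What about the two bonds at that point?

A: The forecaster expected a long forming bond and a moderately stretched breaking bond. It concluded that both bonds would be partly made and partly broken at a central transition state.

B: Now the calculation. Take the bond that breaks.

A: The optimised reactant has O7-C8 at 1.39 Å at the reactant end of the path. Next comes O7-C8 at 1.73 Å at the transition state. The forecast of 1.80 Å for O7-C8 was 0.07 Å too long, which counts as a hit.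

B: And the bond that forms?

A: The optimised geometry has N3-C8 at 1.90 Å. The forecast of 1.95 Å for N3-C8 was 0.05 Å too long, which counts as a hit. Then comes N3-C8 at 1.41 Å at the product end of the path.

B: What about the energy of the step?

A: Unless something else is named, an energy here is a free energy (low modes after Grimme, 1 M) at ωB97M-V/def2-TZVP on geometries from B3LYP-D3(BJ)/def2-SVP in the gas phase, and a barrier is counted from the minimum at the reactant end of the path. The step carries a -17.9 kcal/mol reaction energy in free energy (low modes after Grimme, 1 M) between the minima at the two ends of the path at ωB97M-V/def2-TZVP//B3LYP-D3(BJ)/def2-SVP in the gas phase.

B: And the climb?

A: The calculation gives a barrier in free energy (low modes after Grimme, 1 M) above the minimum at the reactant end of the path at ωB97M-V/def2-TZVP//B3LYP-D3(BJ)/def2-SVP in the gas phase that comes to 16.1 kcal/mol. The blind forecast of 26.0 kcal/mol for the barrier in free energy (low modes after Grimme, 1 M) above the minimum at the reactant end of the path at ωB97M-V/def2-TZVP//B3LYP-D3(BJ)/def2-SVP in the gas phase was 9.9 kcal/mol too high.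

B: How far have the bonds moved at the transition state?

A: The charges are IAO charges and the bond orders are of Wiberg's kind, in the IAO basis, at B3LYP-D3(BJ)/def2-SVP. For the acetyl carbon we have N3-C8 with a bond order of 0.42 at the transition state and O7-C8 with a bond order of 0.50. Around C2 there is C2-O7 with a bond order of 1.26, along with C2-N3 with a bond order of 1.54.

B: What do the charges on the reacting atoms look like?

A: The oxygen has a charge of -0.33 e on O7 at the reactant end of the path, set beside a charge of -0.44 e on O7 at the transition state. The nitrogen has a charge of -0.32 e on N3 at the reactant end of the path, set beside a charge of -0.28 e on N3 at the transition state. The acetyl carbon has a charge of 0.54 e on C8 at the reactant end of the path, set beside a charge of 0.51 e on C8 at the transition state.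

B: Put each of the two main bonds on a scale of its own change.

A: N3-C8 has made 38% of its change in bond order, and O7-C8 has made 49% of its change in bond order.

B: And the pair of them?

A: On average the two forming and breaking bonds stand at 43% of their change in bond order.

B: What does that make of the look of the transition state?

A: The blind forecast that the transition state would be central holds: this is a central transition state.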